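Picture yourself with only the drawing in front of you, as our forecaster had. It could see the two molecules, the bonds that change, the method and the question asked. It could see no number from the calculation: no energy and no distance.

Here is that drawing: `C[CH:3]=[N+:2]=[N-:7].CC(=O)c1ccc(C[C:9]#[CH:6])cc1>>CC(=O)c1ccc(C[C:9]2=[CH:6][N:7]=[N:2][C@H:3]2C)cc1`.

The step drawn here, read from left to right, is a 1,3-dipolar cycloaddition of a diazo compound to an alkyne.

Take the two molecules by name: partner A is `C[CH:3]=[N+:2]=[N-:7]`, which bears N2, C3 and N7, and partner B is `[CH:6]#[C:9]Cc1ccc(C(C)=O)cc1`, which bears C6 and C9.

What can you read off the structures? In partner A, C3 carries a methyl group and N2 stands in the middle of the chain, with N7 at its far end. In partner B, C6 is the terminal carbon of the triple bond. C9 carries a methylene link to a benzene ring, and an acetyl group sits para to that link. Two new bonds form, C3-C9 and N7-C6, and the product holds a five-membered ring. As drawn, C3-N2 drops to a single bond and C9-C6 drops to a double bond.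

What would the forecaster make of this? It reasoned that the acetyl group was too remote to reach the triple bond. The alkyne should then count as only weakly activated. C3 would have to attach to the substituted carbon C9, at some cost in the climb. The forecaster assumed that counting from the complex of the two partners would add to the barrier. The forecaster judged the barrier from these points alone.

Next came the lengths. The forecaster expected the two forming bonds to be close to each other in length. The methyl group on C3 and the benzylic substituent on C9 should hold back C3-C9, and that bond was expected to be slightly the longer one. The forecaster pictured both bonds still long and the alkyne only slightly bent at the transition state. It concluded that a step forming two sigma bonds would release much energy and have an early transition state.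

Now to the calculation. Here the level is ωB97M-V/def2-TZVP//B3LYP-D3(BJ)/def2-SVP in the gas phase, energies are told in electronic energy and a barrier is measured from the complex of the two partners, save where something else is named. What does the path look like? The path has a single stage, and the saddle point on it has a single imaginary frequency of 465i cm-1. The step as a whole comes with a reaction energy that comes to -54.0 kcal/mol in electronic energy between the minima at the two ends of the path at ωB97M-V/def2-TZVP//B3LYP-D3(BJ)/def2-SVP in the gas phase.

How high is the climb? In the calculation the partners face a barrier that comes to 19.3 kcal/mol in electronic energy above the complex of the two partners at ωB97M-V/def2-TZVP//B3LYP-D3(BJ)/def2-SVP in the gas phase. The blind forecast of 20.0 kcal/mol for the barrier in electronic energy above the complex of the two partners at ωB97M-V/def2-TZVP//B3LYP-D3(BJ)/def2-SVP in the gas phase lies 0.7 kcal/mol over the calculated value and counts as a hit.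

Turn to the frontier orbitals of the partners: the gap from the HOMO of partner B to the LUMO of partner A at B3LYP-D3(BJ)/def2-SVP, 5.7 eV, is larger than the gap from the HOMO of partner A to the LUMO of partner B at B3LYP-D3(BJ)/def2-SVP, 4.0 eV.

Now look at the geometry of the saddle point. The optimised structure has C3-C9 at 2.27 Å at the transition state. The forecast of 2.30 Å for C3-C9 is 0.03 Å longer than the calculated value and counts as a hit. The other forming bond appears as N7-C6 at 2.31 Å. The forecast of 2.25 Å for N7-C6 is 0.06 Å shorter than the calculated value and counts as a hit. For comparison, the finished ring has C3-C9 at 1.50 Å at the product end of the path and N7-C6 at 1.43 Å.

And the motion across the saddle point? Of the stretching of the two forming bonds in the imaginary mode, C3-C9 makes up 63%.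

You need one more convention for the next questions: charges are IAO charges and bond orders are Wiberg bond orders in the IAO basis, at B3LYP-D3(BJ)/def2-SVP. What happens to the charge at the two ends of partner A? For C3, compare a charge of -0.23 e on C3 at the reactant end of the path with a charge of -0.13 e on C3 at the transition state. For N7, compare a charge of -0.18 e on N7 at the reactant end of the path with a charge of -0.10 e on N7 at the transition state. And on partner B? For C9, set a charge of -0.03 e on C9 at the reactant end of the path beside a charge of -0.07 e on C9 at the transition state. For C6, set a charge of -0.23 e on C6 at the reactant end of the path beside a charge of -0.26 e on C6 at the transition state.

How far have the bonds come at the transition state? The new bonds appear as C3-C9 with a bond order of 0.29 and N7-C6 with a bond order of 0.26. Among the bonds already present in the partners, the structure shows C3-N2 with a bond order of 1.30, C9-C6 with a bond order of 2.57 and N2-N7 with a bond order of 2.28. Measured against the whole path, C3-C9 stands at 29% of its change in bond order, and N7-C6 stands at 24% of its change in bond order. The two forming bonds have made 27% of their change in bond order on average.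

The blind forecast that the transition state would be early holds: this is an early transition state.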